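Question: for the reaction `O=S(=O)(c1ccccc1)[CH:1]=[N+:8]=[N-:6].C[C:2]#[CH:5]>>C[C:2]1=[CH:5][C@@H:1](S(=O)(=O)c2ccccc2)[N:8]=[N:6]1`, how high is the barrier, how long are the forming bonds at the transition state, and where along the path does that transition state stand?

The forecaster could see the structures, the bonds that change, the level and the medium. It could see no number of the calculation. The step drawn here, read from left to right, is a 1,3-dipolar cycloaddition of a diazo compound to an alkyne. Partner A is `[N-:6]=[N+:8]=[CH:1]S(=O)(=O)c1ccccc1`, which bears C1, N6 and N8, and partner B is `[CH:5]#[C:2]C`, which bears C2 and C5. In partner A, C1 carries the phenylsulfonyl group and a hydrogen, and it is joined to N8, which is joined to the terminal nitrogen N6. In partner B, C2 carries the methyl group and C5 is the terminal alkyne carbon with its hydrogen. The bonds C1-C5 and N6-C2 form, and the product holds a ring of five atoms: C1, C5, C2, N6 and N8. In the drawn product, C5-C2 and N6-N8 are double bonds and C1-N8 is a single bond.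

From the structures the forecaster reasoned, mistakenly, that the sulfonyl group would make C1 the electrophilic end of the dipole; in a diazo compound the carbon is the nucleophilic end. On the same mistaken premise, the forecaster thought that N6 would keep a nucleophilic character. It expected the methyl group on C2 to steer C1 toward the unsubstituted end C5. The forecaster concluded that C1-C5 should be the shorter forming bond at the transition state, and that N6-C2 should stay clearly longer. The forecaster argued that the sulfonyl group would make the dipole costly to bend into the shape for ring closure. It judged that the alkyne would be only weakly activated, and it expected a barrier somewhat above that of the parent diazo compound with a simple alkyne. The forecaster reasoned that an exothermic concerted step should pass through an early transition state, with both forming bonds still long.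

Now the calculation. The path has a single stage. The optimised saddle point has a C1-C5 distance of 2.22 Å at the transition state. The forecast of 2.20 Å for C1-C5 came out 0.02 Å too short, which counts as a hit. The other new bond has an N6-C2 distance of 2.38 Å. The forecast of 2.55 Å for N6-C2 came out 0.17 Å too long. For scale, the ring has a C1-C5 distance of 1.48 Å at the product end of the path and an N6-C2 distance of 1.44 Å.

By bond order is meant the Wiberg bond order in the IAO basis, by charge the IAO charge, at B3LYP-D3(BJ)/def2-SVP. The saddle point carries a C1-C5 bond order of 0.31 at the transition state and an N6-C2 bond order of 0.23. Beside them stand a C1-N8 bond order of 1.30, a C5-C2 bond order of 2.56 and an N6-N8 bond order of 2.27. C1-C5 has made 29% of its change in bond order, and N6-C2 has made 22% of its change in bond order. On average the two forming bonds stand at 25% of their change in bond order. The blind forecast that the transition state would be early holds: this is an early transition state.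

Next, the frontier orbitals of the two partners. The gap from the HOMO of partner B to the LUMO of partner A at B3LYP-D3(BJ)/def2-SVP, 4.9 eV, is smaller than the gap from the HOMO of partner A to the LUMO of partner B at B3LYP-D3(BJ)/def2-SVP, 8.3 eV.

Energies are given in enthalpy at ωB97M-V/def2-TZVP//B3LYP-D3(BJ)/def2-SVP in the gas phase, unless something else is named, and a barrier is counted from the separated molecules. Distortion and interaction come next. The 20.2 kcal/mol of electronic energy to distort partner A, the 7.4 kcal/mol of electronic energy to distort partner B and the electronic interaction energy of -15.3 kcal/mol between them add up to the barrier of 12.3 kcal/mol in electronic energy above the separated molecules at B3LYP-D3(BJ)/def2-SVP in the gas phase. For the step as a whole, the calculation has a -53.0 kcal/mol reaction energy in enthalpy between the separate, relaxed molecules of the two sides at ωB97M-V/def2-TZVP//B3LYP-D3(BJ)/def2-SVP in the gas phase.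

Now the barrier itself, the quantity asked for. On the geometries optimised at B3LYP-D3(BJ)/def2-SVP, the saddle point's and those of the minima on both sides, the barrier in enthalpy above the separated molecules in the gas phase comes to 12.8 kcal/mol at B3LYP-D3(BJ)/def2-SVP, 20.0 kcal/mol at B3LYP/6-31G(d), 16.1 kcal/mol at M06-2X/6-31G(d), 20.7 kcal/mol at M06-2X/def2-TZVP and 18.9 kcal/mol at ωB97M-V/def2-TZVP. The blind forecast of 19.0 kcal/mol for the barrier in enthalpy above the separated molecules at ωB97M-V/def2-TZVP//B3LYP-D3(BJ)/def2-SVP in the gas phase came out 0.1 kcal/mol too high, which counts as a hit.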